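The forecaster could see the drawn structures, the list of bonds that change, the level and the medium; no length, no energy and no charge from the calculation was before it. The reaction is `C[C:4]([CH:6]=[CH2:5])=[CH2:2].O=C/[CH:8]=[CH:9]/Cl>>C[C:4]1=[CH:6][CH2:5][C@@H:8](C=O)[C@H:9](Cl)[CH2:2]1`. In the naming used below, partner A is `[CH2:5]=[CH:6][C:4](=[CH2:2])C`, which bears C2, C4, C5 and C6, and partner B is `O=C/[CH:8]=[CH:9]/Cl`, which bears C8 and C9. Read off the drawings, partner A is a chain of four carbon atoms with two double bonds, C2 and C5 being its ends, and a methyl group stands on C4. Partner B has one carbon-carbon double bond; C8 carries the aldehyde group and C9 carries the chlorine atom. In the product a six-membered ring is drawn. C5-C8 forms and C2-C9 forms, C6-C4 rises to a double bond, and C5-C6, C4-C2 and C8-C9 each drop to a single bond.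

The forecaster reasoned that the aldehyde group draws electron density out of the double bond of partner B. It reasoned that C9 would therefore be the end of that bond poorest in electrons. The forecaster argued that the methyl group on C4 pushes density toward the neighbouring end C2. The pairing of C2 with C9 was expected to give the best overlap, so that contact should be the tighter of the two at the saddle point. The contact between C5 and C8 was expected to stay wider. The forecaster thought that the chlorine atom on C9 would take something off this difference, so the two distances should not be spread very widely. For the barrier, the forecaster judged that partner B is only mildly activated and that partner A is a simple open-chain molecule. It reasoned that the exo approach would give up some stabilisation, so the barrier should stand somewhat above that of the best approach. The forecaster inferred that still-long forming bonds and a strong release of energy should place the saddle point toward the reactant side.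

The optimised saddle point is exo, with partner A in the s-cis form, and its reacting atoms form a ring of six atoms; it has a single imaginary frequency of 465i cm-1. The geometry comes first, beginning with the contact at the carbon that bears the aldehyde group: the structure shows C5-C8 at 2.54 Å at the transition state. The forecast of 2.46 Å for C5-C8 is 0.08 Å shorter than the calculated value and counts as a hit. At the chlorine-bearing carbon the calculation finds C2-C9 at 2.06 Å. For this second distance, the forecast of 2.18 Å for C2-C9 is 0.12 Å longer than the calculated value and counts as a hit.

How far the electrons have moved is a separate question from the distances. As a convention for what comes next, the charges are IAO charges and the bond orders are of Wiberg's kind, in the IAO basis, at B3LYP-D3(BJ)/def2-SVP. On that scale C5-C8 stands at 24% of its change in bond order at the transition state, and C2-C9 stands at 46% of its change in bond order. Over both contacts, the two forming bonds have made 35% of their change in bond order on average. Between the two molecules charge has shifted as well: partner A has given up 0.18 e of charge at the transition state. Regarding the place of the saddle point on the path, the blind forecast that the transition state would be early holds: the saddle point is early.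

The height of the saddle point remains. For the energies, energies are given in electronic energy with zero-point energy at ωB97M-V/def2-TZVP//B3LYP-D3(BJ)/def2-SVP in the gas phase, unless something else is named, and a barrier is counted from the separated molecules. Across the whole reaction the computation yields a -43.1 kcal/mol reaction energy in electronic energy with zero-point energy between the separate, relaxed molecules of the two sides at ωB97M-V/def2-TZVP//B3LYP-D3(BJ)/def2-SVP in the gas phase. On the way there the two molecules meet a 19.8 kcal/mol barrier in electronic energy with zero-point energy above the separated molecules at ωB97M-V/def2-TZVP//B3LYP-D3(BJ)/def2-SVP in the gas phase. As to this height, the blind forecast of 19.0 kcal/mol for the barrier in electronic energy with zero-point energy above the separated molecules at ωB97M-V/def2-TZVP//B3LYP-D3(BJ)/def2-SVP in the gas phase lies 0.8 kcal/mol under the calculated value and counts as a hit.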